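In `C[C:8]#[N+:2][N-:9][C:6](C1CCCC1)=[CH2:5]>>C[C:8]1=[N:2][N:9]=[C:6](C2CCCC2)[CH2:5]1`, a methyl group sits on C8, at one end of a chain of five atoms, and a cyclopentyl group sits on C6, next to the methylene carbon C5 at the other end. The step drawn here, read from left to right, is a 1,5-electrocyclisation of an N-vinyl nitrile imine. The reactant `[CH2:5]=[C:6]([N-:9][N+:2]#[C:8]C)C1CCCC1` has this chain in the sequence C8, N2, N9, C6, C5: C8 is triply bonded to N2, N2 carries a formal positive charge, N9 carries a formal negative charge, and C6 is doubly bonded to C5. The product `C[C:8]1=[N:2][N:9]=[C:6](C2CCCC2)[CH2:5]1` carries no formal charges. Its ring has five members, three carbons and two nitrogens, and the methyl and cyclopentyl groups are its substituents. The new bond is C8-C5, a carbon-carbon single bond between the two ends of the chain, and no connection between two atoms is lost. C5 is now a ring methylene, bonded to both C6 and C8. C6-C5 drops to a single bond, and N9-C6 rises to a double bond. C8-N2, triple in the reactant, is drawn double in the product. The energies are electronic, in the gas phase; the two levels differ in how the energy is computed, not in the structures: the geometries are those of B3LYP-D3(BJ)/def2-SVP; each reaction energy is taken between the reactant and the product, each at its lowest located minimum. From B3LYP-D3(BJ)/def2-SVP to ωB97M-V/def2-TZVP this step's reaction energy goes from -39.6 kcal/mol to -50.6 kcal/mol; the shift is -11.0 kcal/mol. In this class, with 133 steps counted, the shift has its median at -11.2 kcal/mol; -12.4 kcal/mol to -10.3 kcal/mol holds eight of ten; among those counted, this step lies inside that span. As to a further step of the class, its reaction energy at B3LYP-D3(BJ)/def2-SVP less 11.2 kcal/mol stands for the one at ωB97M-V/def2-TZVP, with a margin of 1.2 kcal/mol (how far that span reaches from its median); what the margin covers is the shift's spread among the counted steps, not the error of either level. This step by the rule: -39.6 kcal/mol less 11.2 kcal/mol comes to -50.8 kcal/mol, against -50.6 kcal/mol at ωB97M-V/def2-TZVP, a gap of 0.2 kcal/mol, inside the margin.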